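Start with the ring in which the bonds change: at the saddle point of `C[C:1](/N=[CH:6]\[C:7](C)=O)=[O:4]>>C[C:1]1([O:4][C:7](C)=O)N=[CH:6]1` the reacting atoms C1, C6, C7 and O4 form a ring of four atoms. What changes in this step is this: a carbon-carbon bond forms, a carbon-oxygen bond forms, a carbon-carbon bond breaks and a carbon-oxygen double bond becomes a single bond; the class of this step holds steps that start from one molecule, taken from two public data sets and computed anew, that share one pattern of such changes with it. The class takes in which changing bonds share an atom and leaves out all else in a structure; in size the members go up to 10 non-hydrogen atoms. What do you have at the start? One open-chain molecule. C1 is the carbonyl carbon of an acetyl group on the nitrogen: it bears a methyl group and the doubly bonded O4. The nitrogen is joined by a double bond to C6, and C6 bears one hydrogen and C7. C7 is the carbonyl carbon of a second acetyl group, with a methyl group and a doubly bonded oxygen of its own. Which bonds change? C7-C6 breaks and C7-O4 forms. C1-C6 forms, and C1-O4 drops to a single bond. What is new in the product? A three-membered ring of C1, the nitrogen and C6, and an ester group on that ring. C1 now bears the methyl group, the nitrogen, C6 and O4. O4 links C1 to C7, and C6 bears its hydrogen, C1 and the nitrogen. The two barriers are taken from the minimum at the reactant end of the path; one level serves throughout, B3LYP-D3(BJ)/def2-SVP in the gas phase, for geometries and harmonic frequencies too; in this class one molecule passes through the saddle point. A barrier with zero-point energy is the electronic barrier plus the change in the energy that vibrations retain at absolute zero. For this step the calculation gives 76.6 kcal/mol in electronic energy and 74.3 kcal/mol with zero-point energy: its correction is -2.3 kcal/mol. -2.3 kcal/mol is the median correction over 118 of the class's steps, and -3.8 kcal/mol to -1.5 kcal/mol holds four in five of them; the step told here lies inside that range. With only the electronic barrier of a further step in hand: take off 2.3 kcal/mol, keep 1.5 kcal/mol as margin; at least four of five counted steps lay inside. 76.6 kcal/mol less 2.3 kcal/mol leaves 74.3 kcal/mol; computed: 74.3 kcal/mol; the gap, 0.0 kcal/mol, lies inside the margin.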